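Question: what does the step `C/[C:2](C[C:1](O)=[O:7])=[CH:5]/N>>C[C@@:2]12C[C@:1]1(O)[O:7][C@@H:5]2N` do to the bonds of this one molecule, and what does its barrier come to? The bonds change in a ring of four reacting atoms at the saddle point: C1, C2, C5 and O7. A carbon-carbon bond forms, a carbon-oxygen bond forms, a carbon-carbon double bond becomes a single bond and a carbon-oxygen double bond becomes a single bond: this step and the other members of its class, steps that start from one molecule, taken from a public data set and computed anew, share this pattern of bonds. Of a structure only the changing bonds, and which of them have an atom in common, decide on membership; 9 non-hydrogen atoms is the largest member's size.

The reactant is an open chain with a carboxylic acid at one end. C1 is the acid carbon: it bears a hydroxyl group and the double bond to O7. A methylene group links C1 to C2. C2 bears a methyl group and is double-bonded to C5, and C5 bears an amino group and one hydrogen. C1-C2 forms and C5-O7 forms. C2-C5 drops to a single bond, and C1-O7 drops to a single bond. The product is bicyclic: C1-C2 closes a three-membered carbon ring with the methylene carbon, and C5-O7 closes a second ring that shares C1-C2 with it. C1 now carries the hydroxyl group and O7 at the ring fusion, C2 carries the methyl group at the other end of that fusion, and O7 bridges C1 and C5, which keeps its amino group and hydrogen.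

Both barriers count from the minimum at the reactant end of the path, at B3LYP-D3(BJ)/def2-SVP in the gas phase, with geometries and harmonic frequencies of that level; in this class one molecule passes through the saddle point. No vibration is ever at rest; what all of them keep at absolute zero is the zero-point energy, and its change enters the barrier. This step has an electronic barrier of 71.0 kcal/mol; with zero-point energy it stands at 69.1 kcal/mol: a correction of -1.9 kcal/mol. 107 steps of the class are counted: their median correction is -1.6 kcal/mol, and four of five run from -2.5 kcal/mol to -1.0 kcal/mol; this step's correction lies inside that range. With only the electronic barrier of a further step in hand: take off 1.6 kcal/mol, keep 0.9 kcal/mol as margin; at least four of five counted steps lay inside. Here: 69.4 kcal/mol with the median correction, 69.1 kcal/mol by the calculation: 0.3 kcal/mol apart, inside the margin.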